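`CC(C)/[CH:2]=[S+:4]/[O-:7].C[C:6]#[C:8]CO`

One group differs between these two reactions: the group on C2. The isopropyl member has an isopropyl group there. The 3-chlorophenyl member has a 3-chlorophenyl group there. Nothing else changes. I write both out: `CC(C)/[CH:2]=[S+:4]/[O-:7].C[C:6]#[C:8]CO>>CC(C)[C@@H:2]1[S:4][O:7][C:6](C)=[C:8]1CO` for the isopropyl member, and `Clc1cccc(/[CH:2]=[S+:4]/[O-:7])c1.C[C:6]#[C:8]CO>>C[C:6]1=[C:8](CO)[C@@H:2](c2cccc(Cl)c2)[S:4][O:7]1` for the 3-chlorophenyl member.

Now I read the drawings. The other reactant is the same in both, `C[C:6]#[C:8]CO`. C6 carries its methyl group and C8 its hydroxymethyl group. C8-C6 is triple as drawn and double in the product. On the other side, C2-S4 is double as drawn, with a formal plus charge on S4 and a formal minus charge on O7. Two bonds form: C2-C8 and O7-C6. C2-S4 drops to a single bond. The product ring has five atoms: C2, S4, O7, C6 and C8.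

I fix the position of the change. The varied group sits on C2, an atom that gains a bond. I have three questions. What does this change do to the barrier? Does it touch C2-C8, the new bond at that very atom? Does it reach O7-C6, the other new bond?

I take the barrier now, and I need my convention for energies: unless something else is named, barriers are counted from the separated molecules and given in electronic energy, in the gas phase, at ωB97M-V/def2-TZVP//B3LYP-D3(BJ)/def2-SVP. For this pair, going from the isopropyl member to the 3-chlorophenyl member lowers the barrier in electronic energy above the separated molecules at ωB97M-V/def2-TZVP//B3LYP-D3(BJ)/def2-SVP in the gas phase by 3.3 kcal/mol, from 21.1 kcal/mol to 17.8 kcal/mol.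

Next I go to the transition state of each member. I need a measure for the bonds too: bond orders are Wiberg bond orders in the IAO basis, at B3LYP-D3(BJ)/def2-SVP. C2 carries the change. I ask about C2-C8 in each member, then O7-C6. How long is each one? What share of the change in bond order have the two forming bonds made? How evenly do they change? The two members are about the same in the C2-C8 distance, the O7-C6 distance, the mean share of their change in bond order that the two forming bonds have made and the synchronicity, all at the transition state.

Where does the saddle point lie on the path? The transition state is early in both members.

Where does the step end? I look at the two products, each with its closed ring. The reaction energy in electronic energy between the separate, relaxed molecules of the two sides at ωB97M-V/def2-TZVP//B3LYP-D3(BJ)/def2-SVP in the gas phase for the isopropyl member, -55.1 kcal/mol, and that for the 3-chlorophenyl member, -54.7 kcal/mol, are about the same.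

One question remains: how far does the effect on the barrier hang on the level? The barrier in electronic energy above the separated molecules at B3LYP-D3(BJ)/def2-SVP in the gas phase for the isopropyl member, 10.7 kcal/mol, is higher than that for the 3-chlorophenyl member, 8.3 kcal/mol.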